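In `C[C:9]#[N+:1][CH-:10]/[CH:7]=[C:5](/c1ccccc1Cl)[CH3:6]>>C/[CH:9]=[N:1]/[CH:10]=[CH:7]\[C:5](c1ccccc1Cl)=[CH2:6]`, the bond to be made is H6-C9 and the bond to be broken is H6-C6. The step drawn here, read from left to right, is a [1,6] shift of hydrogen from a methyl group, cis to the dipole on the far carbon of the vinyl group, to the nitrile carbon of a C-vinyl nitrile ylide, giving a 2-azatriene. The atoms C6, C5, C7, C10, N1 and C9 form an open chain of six atoms, and H6 passes from C6 at one end to C9 at the other. In the ylide, C6 is the carbon of a methyl group on C5, and C5 also carries an ortho-chlorophenyl group. C7 and C10 each carry one hydrogen. N1 bears the formal plus charge and C10 the formal minus charge, and the azatriene has no formal charges. C9 carries a methyl group and has a triple bond to N1 in the ylide. In the azatriene, C9 carries both that methyl group and the former H6, and its bond to N1 is drawn double. C7-C10 rises to a double bond, C5-C7 drops to a single bond, and C6-C5 rises to a double bond. C6 starts with three hydrogens and ends as a methylene end with two. Each barrier stands above the reactant at its lowest located minimum; barriers are told in electronic energy, at B3LYP-D3(BJ)/def2-SVP; nothing was optimised in a solvent model: the gas-phase geometries are kept, and the energy in such a model is computed on them as they are. From the gas phase to a conductor-like polarizable continuum model of acetonitrile this step's barrier goes from 11.8 kcal/mol to 12.9 kcal/mol, and the shift is +1.1 kcal/mol. Taking the 166 counted steps of the class together, this change of medium moves the barrier by +1.2 kcal/mol in the median; +0.8 kcal/mol to +1.5 kcal/mol covers eight of ten steps; this step, itself counted, lies within that span. With a further step of the class in view, add 1.2 kcal/mol to its barrier in the gas phase to estimate the one in the conductor-like model of acetonitrile; that estimate has a margin of 0.4 kcal/mol, the span's greatest distance from the median; no error of a continuum model is in that margin, only the spread of the shift. Carried out on this step, the rule gives 11.8 kcal/mol plus 1.2 kcal/mol, that is 13.0 kcal/mol; the barrier computed in the conductor-like model of acetonitrile is 12.9 kcal/mol, a distance of 0.1 kcal/mol, inside the margin; without the 1.2 kcal/mol of the rule the gap is 1.1 kcal/mol.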